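In `CS[C:4](C)=[CH2:6]`, C4 carries a methyl group and a methylsulfanyl group, while C6 is a bare methylene end. The other molecule, `[cH:5]1[cH:1][n:2][n:7][cH:10][n:8]1`, is a ring of six atoms with three nitrogens. Within it, C1 stands between N2 and C5, and C10 stands between N7 and N8; each of these two carbons bears one hydrogen. The product drawn is `CS[C@:4]1(C)[C@H:1]2[CH:5]=[N:8][C@H:10]([N:7]=[N:2]2)[CH2:6]1`.

The step drawn here, read from left to right, is a Diels-Alder reaction of an azine with an alkene. Two new bonds, C1-C4 and C10-C6, join the molecules. C4-C6 drops to a single bond, while N2-N7 and C5-N8 each rise to a double bond. How high is the saddle point on the way to this bridged product? And how many numbers can the word barrier stand for at one and the same saddle point?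

The level is ωB97M-V/def2-TZVP//B3LYP-D3(BJ)/def2-SVP in the gas phase and the energies are given in electronic energy, unless something else is named; a barrier is counted from the separated molecules. On that footing, the step has a 22.6 kcal/mol barrier in electronic energy above the separated molecules at ωB97M-V/def2-TZVP//B3LYP-D3(BJ)/def2-SVP in the gas phase.

Now the other kinds of energy, one at a time. The step carries a 24.2 kcal/mol barrier in electronic energy with zero-point energy above the separated molecules at ωB97M-V/def2-TZVP//B3LYP-D3(BJ)/def2-SVP in the gas phase. Enthalpy is the following kind of energy. For the same saddle point, the calculation has a 23.5 kcal/mol barrier in enthalpy above the separated molecules at ωB97M-V/def2-TZVP//B3LYP-D3(BJ)/def2-SVP in the gas phase.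

Free energy comes after that, first with every vibration treated as harmonic. This saddle point then has a 37.8 kcal/mol barrier in free energy (harmonic, 1 atm) above the separated molecules at ωB97M-V/def2-TZVP//B3LYP-D3(BJ)/def2-SVP in the gas phase. Going from electronic energy to free energy (harmonic, 1 atm) at B3LYP-D3(BJ)/def2-SVP in the gas phase raises the barrier, counted from the separated molecules, by 15.2 kcal/mol.

The treatment of low modes after Grimme gives each vibration an entropy between that of a harmonic oscillator and that of a free rotor, the softer the vibration the closer to the rotor, while zero-point energy and enthalpy stay harmonic. Applied here, it yields a 38.0 kcal/mol barrier in free energy (low modes after Grimme, 1 atm) above the separated molecules at ωB97M-V/def2-TZVP//B3LYP-D3(BJ)/def2-SVP in the gas phase.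

The standard state is the last item to change. The step then stands at a 35.9 kcal/mol barrier in free energy (harmonic, 1 M) above the separated molecules at ωB97M-V/def2-TZVP//B3LYP-D3(BJ)/def2-SVP in the gas phase. Its counterpart for the low modes is a 36.1 kcal/mol barrier in free energy (low modes after Grimme, 1 M) above the separated molecules at ωB97M-V/def2-TZVP//B3LYP-D3(BJ)/def2-SVP in the gas phase.

Where does the step lead? The calculation assigns it a -8.5 kcal/mol reaction energy in electronic energy between the minima at the two ends of the path at ωB97M-V/def2-TZVP//B3LYP-D3(BJ)/def2-SVP in the gas phase. The second figure for the same two ends is a -2.5 kcal/mol reaction energy in electronic energy between the minima at the two ends of the path at B3LYP-D3(BJ)/def2-SVP in the gas phase.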